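`C[O:6][C@:5]1(C)[N:3]=[N:7]1`

Look at C5, the carbon that matters today. What sits on it? A methoxy group, attached through O6, and a methyl group; its two remaining bonds go to the nitrogens N3 and N7. Those two nitrogens are joined to each other by a double bond, and each carries nothing else. Now count the ring: one carbon and two nitrogens, a ring of three atoms. The reaction, with its labels, runs like this: `C[O:6][C@:5]1(C)[N:3]=[N:7]1>>C[O:6][C:5]C.[N:3]#[N:7]`. The step drawn here, read from left to right, is a loss of dinitrogen from a diazirine to a carbene.

Which bonds change? Take the ring first. Two bonds break, C5-N3 and C5-N7, and these are the two bonds that tie the carbon to the nitrogens. Does any new bond form between atoms that were apart? None does, as drawn. What about formal charges? You will find none on any atom, on either side of the arrow. The methyl group on C5 and the methyl group on O6 keep their hydrogens as drawn, and none of those bonds is among the ones that change. How many molecules do you count? One on the left, two on the right. So follow each of the two fragments in turn. What becomes of N3-N7? It is a double bond in the diazirine and a triple bond in the free dinitrogen, `N#N`. And C5? The ring is gone, and this carbon now bears just two groups, the methoxy group and the methyl group, in the carbene `C[C]OC`.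

Barriers from the reactant at its lowest located minimum, in electronic energy, in the gas phase, on geometries optimised at B3LYP-D3(BJ)/def2-SVP. 28.0 kcal/mol at B3LYP/def2-SVP, 27.5 kcal/mol at B3LYP-D3(BJ)/def2-SVP: this step's barrier moves by -0.5 kcal/mol between the two. Eight of ten of the 53 steps of its class computed alike show a move between -0.9 kcal/mol and +0.6 kcal/mol, with a median of -0.3 kcal/mol: this step lies inside that span. A small median move, -0.3 kcal/mol: what counts on a next step of this class computed alike is the allowance, 0.9 kcal/mol around the barrier at B3LYP/def2-SVP with the median added: it held in eight of ten or more of these steps. On this step itself 28.0 kcal/mol with the median added gives 27.7 kcal/mol, 0.2 kcal/mol from the 27.5 kcal/mol at B3LYP-D3(BJ)/def2-SVP: within that allowance; taken as it is, the barrier at B3LYP/def2-SVP misses that at B3LYP-D3(BJ)/def2-SVP by 0.5 kcal/mol; this step is itself among the 53 steps counted.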